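How high is the barrier for each of the two hydrogens that could go to oxygen in this selenoxide?

Good question, and we can start before any number, with the molecule as drawn: `C[CH:1](C)[C:9]1([Se@@:3](C)=[O:7])CC[CH2:2]1`. The carbon C9 belongs to a four-membered ring of carbons. C9 holds two groups outside that ring. One is the selenium atom Se3, which carries a methyl group and the oxygen O7. The other is an isopropyl group, joined through its central carbon C1. C1 has a single hydrogen, H1, and two methyl groups: this is the methine carbon. One of the ring carbons bonded to C9 is C2, a methylene carbon with two hydrogens, and H2 is the one we follow.

On each path O7 takes one of these hydrogens and Se3 parts from C9. The methylene hydrogen path is drawn as `CC(C)[C:9]1([Se@@:3](C)=[O:7])CC[CH2:2]1>>CC(C)[C:9]1=[CH:2]CC1.C[Se:3][OH:7]`. In it H2-O7 forms, H2-C2 breaks and C9-Se3 breaks. Se3-O7 drops to a single bond, and C2-C9 rises to a double bond. That double bond lies inside the four-membered ring, the isopropyl group stays on C9, and the hydrocarbon product is `CC(C)C1=CCC1`.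

The methine hydrogen path is drawn as `C[CH:1](C)[C:9]1([Se@@:3](C)=[O:7])CCC1>>C[C:1](C)=[C:9]1CCC1.C[Se:3][OH:7]`. Here H1-O7 forms, H1-C1 breaks and C9-Se3 breaks. Se3-O7 drops to a single bond, and C1-C9 rises to a double bond. That double bond lies outside the ring, both methyl groups stay on C1, and the hydrocarbon product is `C[C:1](C)=[C:9]1CCC1`. The selenium fragment is the same on both paths, `C[Se:3][OH:7]`, with the moved hydrogen on O7 and the methyl group still on Se3. The fork comes down to one choice: H2 or H1.

The forecaster reasoned that the alkene taking shape should colour the barrier on each path. It mistakenly thought that a double bond inside a four-membered ring would force the ring angles at C2 and C9 to pinch further; such angles in fact open slightly, though they fall further short of their ideal. The forecaster argued that a double bond outside the ring would let C9 relax. It expected the two methyl groups on C1 to stabilise the new alkene. It thought that the hydrogen on C1 would be weaker too and would go over to oxygen readily. The forecaster expected that the methine hydrogen path would have the lower barrier.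

Unless something else is named, barriers are counted from the reactant at its lowest located minimum and given in electronic energy, in the gas phase, at ωB97M-V/def2-TZVP//B3LYP-D3(BJ)/def2-SVP. As for the two barriers, the blind forecast that the methine hydrogen path would have the lower barrier does not hold: the barrier in electronic energy above the reactant at its lowest located minimum at ωB97M-V/def2-TZVP//B3LYP-D3(BJ)/def2-SVP in the gas phase on the methylene hydrogen path, 26.7 kcal/mol, and that on the methine hydrogen path, 26.6 kcal/mol, are about the same.

Let us look inside each transition state, starting with the two bonds to the moving hydrogen. By bond order is meant the Wiberg bond order in the IAO basis, by charge the IAO charge, at B3LYP-D3(BJ)/def2-SVP.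

Take the methylene hydrogen path first, where H2 travels between C2 and O7. H2-O7 has made 46% of its change in bond order at the transition state of the methylene hydrogen path, and H2-C2 has made 48% of its change in bond order. At the transition state of the methylene hydrogen path, H2-C2 and H2-O7 are about equally far along.

Turn now to the methine hydrogen path, where H1 travels between C1 and O7. H1-O7 has made 42% of its change in bond order at the transition state of the methine hydrogen path, and H1-C1 has made 44% of its change in bond order. At the transition state of the methine hydrogen path, H1-C1 and H1-O7 are about equally far along. The transition state is central in both paths. The two paths are about the same in the share of its change in bond order that C9-Se3 has made, the charge on C9 and the charge on O7, all at the transition state.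

Now put the two saddle points on one scale. The barrier in electronic energy above the reactant at its lowest located minimum at ωB97M-V/def2-TZVP//B3LYP-D3(BJ)/def2-SVP in the gas phase of the methine hydrogen path and that of the methylene hydrogen path lie 0.1 kcal/mol apart, which counts as about the same. The methine hydrogen path and the methylene hydrogen path lie too close to name a winner.

What differs between the two transition states? Look at the carbon that hands over the hydrogen, then the hydrogen itself, then selenium. The calculation has C2 with a charge of -0.29 e at the transition state of the methylene hydrogen path, H2 with a charge of 0.23 e and Se3 with a charge of 0.64 e. Across the fork, the matching atoms come as C1 with a charge of -0.13 e at the transition state of the methine hydrogen path, H1 with a charge of 0.22 e and Se3 with a charge of 0.66 e.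

Next come the two ends of each reaction, with the products as separate molecules. The reaction energy in electronic energy between the separate, relaxed molecules of the two sides at ωB97M-V/def2-TZVP//B3LYP-D3(BJ)/def2-SVP in the gas phase on the methylene hydrogen path, 4.4 kcal/mol, is higher than that on the methine hydrogen path, 0.4 kcal/mol.

Finally, the pair of barriers can also be read at the level used for the geometries, where the barrier in electronic energy above the reactant at its lowest located minimum at B3LYP-D3(BJ)/def2-SVP in the gas phase on the methylene hydrogen path, 18.5 kcal/mol, and that on the methine hydrogen path, 18.6 kcal/mol, are about the same.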